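Two bonds form and two break in `C[Se:8]c1ncco1.CC(C)[C:7](=[O:6])[O:2][OH:5]>>C[Se@:8](c1ncco1)=[O:5].CC(C)[C:7]([OH:6])=[O:2]`: Se8-O5 and H5-O6 form, O5-H5 and O5-O2 break. As drawn, from left to right, this step is an oxidation of a selenide to the selenoxide by a peracid. Partner A is `C[Se:8]c1ncco1`, which bears Se8, and partner B is `CC(C)[C:7](=[O:6])[O:2][OH:5]`, which bears O2, H5, O5, O6 and C7.

I read the groups next. Se8 carries a methyl group and a five-membered ring with one nitrogen and one oxygen, bonded at the ring carbon between those two atoms. O5 is the outer oxygen of the peroxide link, and it carries H5. C7 carries an isopropyl group. It is joined to O2 by a single bond and to O6 by a double bond. So O5 has to reach Se8, and H5 has to reach O6. As drawn, O2-C7 rises to a double bond and C7-O6 drops to a single bond.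

Which partner gives electrons? I compare the frontier orbitals. The gap from the HOMO of partner B to the LUMO of partner A at B3LYP-D3(BJ)/def2-SVP, 7.7 eV, is larger than the gap from the HOMO of partner A to the LUMO of partner B at B3LYP-D3(BJ)/def2-SVP, 5.6 eV. Before I go on, I fix my terms: by bond order is meant the Wiberg bond order in the IAO basis, by charge the IAO charge, at B3LYP-D3(BJ)/def2-SVP. Partner A has given up 0.46 e of charge at the transition state. Se8 carries 0.24 e on Se8 at the reactant end of the path, against 0.60 e on Se8 at the transition state.

Now the saddle point. How long are the four bonds there? The optimised structure has lengths of 2.19 Å for Se8-O5 and 1.66 Å for H5-O6 and 1.01 Å for O5-H5 and 1.85 Å for O5-O2. For the start of the path I take O5-O2 measuring 1.43 Å at the reactant end of the path and O5-H5 measuring 0.99 Å.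

How far has each bond come? Se8-O5 has made 39% of its change in bond order at the transition state, and O5-O2 has made 50% of its change in bond order. H5-O6 has made 13% of its change in bond order, and O5-H5 has made 9% of its change in bond order.

What is the sequence? Along the path O5-H5 lags behind O5-O2, and along the path Se8-O5 changes before H5-O6. Along the path H5-O6 and O5-H5 change together.

Which motions carry the crossing? The saddle point has a single imaginary frequency of 283i cm-1. O5-O2 makes up 52% of the stretching of the four forming and breaking bonds in the imaginary mode, and Se8-O5 makes up 45% of the stretching of the four forming and breaking bonds in the imaginary mode.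

Where does the saddle point lie between the two ends? The saddle point is early, and the path has a single stage.

How high is it? I settle the convention: the level is ωB97M-V/def2-TZVP//B3LYP-D3(BJ)/def2-SVP in the gas phase, the energies are given in free energy (low modes after Grimme, 1 M) and a barrier is counted from the complex of the two partners, unless something else is named. The calculation puts the step at a barrier of 23.7 kcal/mol above the complex of the two partners, in free energy (low modes after Grimme, 1 M) at ωB97M-V/def2-TZVP//B3LYP-D3(BJ)/def2-SVP in the gas phase.

Where does the step end? The calculation closes it with a -32.8 kcal/mol reaction energy between the minima at the two ends of the path, in free energy (low modes after Grimme, 1 M) at ωB97M-V/def2-TZVP//B3LYP-D3(BJ)/def2-SVP in the gas phase.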